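On one set of geometries, how high is the barrier of the step `C/[CH:8]=[N:7]\[C:2](O)(O)[NH:3]C>>C[CH:8]([N:7]=[C:2](O)O)[NH:3]C`, and what does each level of theory give for it?

In the reactant, C8 carries a methyl group and a hydrogen and stands double-bonded to N7. N7 is joined to C2, and C2 carries two hydroxyl groups and N3, the nitrogen of a methylamino group, with its own hydrogen and methyl group. In the product the methylamino group stands on C8 and the two hydroxyl groups are still on C2, so the methylamino group has passed from C2 to C8 across N7. Four bonds change: N3-C8 forms, C2-N3 breaks, C8-N7 drops to a single bond and C2-N7 rises to a double bond. At the saddle point, the reacting atoms C2, N3, C8 and N7 form a ring of four atoms. That saddle point and the minima on both sides were optimised at B3LYP-D3(BJ)/def2-SVP, and every other level named here is a single point on those geometries.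

How high does the saddle point stand above the reactant minimum? What energy separates the two ends of the path? How far do these two numbers differ from level to level?

For the energies that answer these questions, unless something else is named, an energy here is an electronic energy at B3LYP-D3(BJ)/def2-SVP in the gas phase, and a barrier is counted from the minimum at the reactant end of the path. The shift of N3 has a barrier in electronic energy above the minimum at the reactant end of the path at B3LYP-D3(BJ)/def2-SVP in the gas phase that comes to 46.5 kcal/mol. Between its two ends stands a reaction energy in electronic energy between the minima at the two ends of the path at B3LYP-D3(BJ)/def2-SVP in the gas phase that comes to -18.7 kcal/mol.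

With the dispersion term left out, the step has a barrier in electronic energy above the minimum at the reactant end of the path at B3LYP/def2-SVP//B3LYP-D3(BJ)/def2-SVP in the gas phase that comes to 46.9 kcal/mol. The two ends of the path are then separated by a reaction energy in electronic energy between the minima at the two ends of the path at B3LYP/def2-SVP//B3LYP-D3(BJ)/def2-SVP in the gas phase that comes to -18.5 kcal/mol. At B3LYP-D3(BJ)/def2-SVP, in electronic energy, the D3(BJ) dispersion term moves the barrier, counted from the minimum at the reactant end of the path, by 0.4 kcal/mol, which counts as about the same.

Two levels remain, both single points on the same geometries. The first of them comes out with a barrier in electronic energy above the minimum at the reactant end of the path at M06-2X/def2-TZVP//B3LYP-D3(BJ)/def2-SVP in the gas phase that comes to 48.2 kcal/mol. For the two ends it gives a reaction energy in electronic energy between the minima at the two ends of the path at M06-2X/def2-TZVP//B3LYP-D3(BJ)/def2-SVP in the gas phase that comes to -16.1 kcal/mol. Going from B3LYP-D3(BJ)/def2-SVP to M06-2X/def2-TZVP//B3LYP-D3(BJ)/def2-SVP, in electronic energy in the gas phase, raises the barrier, counted from the minimum at the reactant end of the path, by 1.7 kcal/mol.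

The second comes out with a barrier in electronic energy above the minimum at the reactant end of the path at ωB97M-V/def2-TZVP//B3LYP-D3(BJ)/def2-SVP in the gas phase that comes to 46.6 kcal/mol. For the two ends the calculation gives a reaction energy in electronic energy between the minima at the two ends of the path at ωB97M-V/def2-TZVP//B3LYP-D3(BJ)/def2-SVP in the gas phase that comes to -15.7 kcal/mol. Going from B3LYP-D3(BJ)/def2-SVP to ωB97M-V/def2-TZVP//B3LYP-D3(BJ)/def2-SVP, in electronic energy in the gas phase, moves the barrier, counted from the minimum at the reactant end of the path, by 0.2 kcal/mol, which counts as about the same.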